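Look at what sits around the reacting atoms in the drawn reaction, `Clc1cc(c([c:7]c1)OC[CH:9]=[CH2:1])Oc1ccc(Cl)c2cccnc12>>c1(c2c(c(Oc3c4OC[CH:9][CH2:1][c:7]4cc(Cl)c3)cc1)nccc2)Cl`. You find C7 as a carbon of the chlorinated benzene ring, drawn as the radical centre. Its neighbour in that ring carries an ether oxygen, and that oxygen bears the allyl group. The alkene of this group is C9 and C1, with C1 as the terminal methylene. The next ring carbon along carries a second ether oxygen, which links to a chlorinated quinoline.

Which bonds change? C1-C7 forms, and C1-C9 falls to a single bond. In the product, the radical centre is C9.

The step is a closure of a six-membered ring by an aryl radical on an allyl group.

What should you expect from the structures alone? The forecaster reasoned that a highly reactive aryl radical should reach an early transition state. It judged the short tether to be the main penalty on the barrier. It reasoned that the link would compress the approach angle and weaken the overlap with the radical orbital. The ether oxygen would also give up some conjugation with the ring as the chain twists. The forecaster reasoned that the early transition state should show in the length of the forming C1-C7 bond, which the ring constraint might pull in slightly.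

Now to the geometry. The reactant shows C1-C9 at 1.32 Å at the path's reactant end. And the transition state? The optimised structure has C1-C7 measuring 2.33 Å at the saddle, beside C1-C9 of length 1.34 Å in the transition state. The forecast of 2.30 Å for C1-C7 is 0.03 Å shorter than the calculated value. In the product you find C1-C7 measuring 1.51 Å at the path's end, with a C1-C9 length of 1.48 Å at the path's end.

What about the energy? Both geometries and energies were produced by OrbMol v2 (a neural network potential). For the numbers that come next, values are gas-phase electronic energy, measured from the path's first minimum. How high is the climb? The computation returns a barrier that comes to 5.4 kcal/mol. The blind guess of 7.5 kcal/mol for the barrier lies 2.1 kcal/mol over the calculated value. And where does the step finish? For the step as a whole you get a reaction energy that comes to -40.0 kcal/mol between the two end minima. The barrier comes from one starting conformer. The potential approximates ωB97M-V with def2-TZVPD.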